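The question is how the step between a nitrile oxide and an alkene runs along its path, where its transition state lies and what its barrier is.

One partner is `c1csc([C:6]#[N+:4][O-:2])c1`. Its carbon C6 carries a thiophene ring, attached through the ring carbon next to sulfur, and is joined by a triple bond to N4. N4 carries O2, with a formal positive charge on N4 and a formal negative charge on O2. The other partner is `CO/[CH:5]=[CH:7]/C=O`. Its double bond C7-C5 has a methoxy group on C5 and a formyl group on C7, and these two groups stand trans across it. Each of these two alkene carbons also bears one hydrogen.

The reaction as drawn is `c1csc([C:6]#[N+:4][O-:2])c1.CO/[CH:5]=[CH:7]/C=O>>CO[C@@H:5]1[O:2][N:4]=[C:6](c2cccs2)[C@H:7]1C=O`. Two bonds form: C6-C7 and O2-C5. C6 is then bonded to the thiophene ring, N4 and C7, and C5 to the methoxy group, O2 and C7. In the drawn structures C6-N4 is triple on the left and double on the right, and C7-C5 drops to a single bond. The drawn product `CO[C@@H]1ON=C(c2cccs2)[C@H]1C=O` holds a new ring of five atoms, with the formyl group and the methoxy group on neighbouring ring carbons and the thiophene ring on the carbon that is double-bonded to nitrogen.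

The step drawn here, read from left to right, is a 1,3-dipolar cycloaddition of a nitrile oxide to an alkene.

The drawing leaves open where the transition state lies and what its barrier is, and for these the calculation is the source. The setting, unless another is named: electronic energy, B3LYP-D3(BJ)/def2-SVP, the gas phase, with a barrier measured from the complex of the two partners. By bond order is meant the Wiberg bond order in the IAO basis, by charge the IAO charge. Along the path the bonds change in one stage.

The atoms to watch are C6 and C7 on one side and O2 and C5 on the other: 23% into the stretch of the path in which the bonds change, the electronic energy at B3LYP-D3(BJ)/def2-SVP in the gas phase stands at 14.5 kcal/mol above the complex of the two partners; C6-C7 is 2.31 Å long (bond order 0.18), O2-C5 is 2.34 Å long (0.15).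

Where does the transition state lie? The transition state comes at 34% of the stretch of the path in which the bonds change.

What kind of transition state is it by bond order? The two forming bonds have made 28% of their change in bond order at the transition state, on average: by that measure (under 40% early, over 60% late) it is early; where it lies on the way, in per cent of the stretch, is another measure.

How high is the barrier? The calculation gives a barrier of 15.6 kcal/mol above the complex of the two partners, in electronic energy at B3LYP-D3(BJ)/def2-SVP in the gas phase, beside a barrier of 17.4 kcal/mol above the complex of the two partners, in electronic energy at ωB97M-V/def2-TZVP//B3LYP-D3(BJ)/def2-SVP in the gas phase.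

The bonds to read once more are C6-C7 and O2-C5: 99% into the stretch of the path in which the bonds change, the electronic energy at B3LYP-D3(BJ)/def2-SVP in the gas phase stands at 22.1 kcal/mol below the complex of the two partners; C6-C7 is 1.57 Å long (bond order 0.93), O2-C5 is 1.55 Å long (0.83).

From the point at 99% of that stretch the energy has 6.6 kcal/mol yet to fall to the minimum at the product end of the path. The step has a reaction energy that comes to -28.7 kcal/mol between the minima at the two ends of the path, in electronic energy at B3LYP-D3(BJ)/def2-SVP in the gas phase. B3LYP-D3(BJ)/def2-SVP puts this step's reaction energy too high: on the same geometries ωB97M-V/def2-TZVP gives -40.2 kcal/mol.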